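Start with what sits on the reacting atoms in `C[CH:8]=[CH2:6].C#C[C:9](C)([OH:3])[CH3:5]>>C#C[C:9](C)=[O:3].C[CH:8]([CH3:6])[CH3:5]`: in propene, C8 carries a methyl group and C6 is the methylene end of the double bond, while in the tertiary alcohol C9 carries an ethynyl group, the methyl carbon C5, a second methyl group and the hydroxyl oxygen O3. What changes in this step is this: a carbon-carbon bond forms, a carbon-hydrogen bond forms, a carbon-carbon bond breaks, a hydrogen-oxygen bond breaks, a carbon-oxygen single bond becomes a double bond and a carbon-carbon double bond becomes a single bond; the class of this step holds steps that start from two molecules, taken from a public data set and computed anew, that share one pattern of such changes with it. Membership goes by the changing bonds and by which of them share an atom, not by what else the molecules bear; the largest member has 10 non-hydrogen atoms.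

What does each molecule bring to the step? Propene brings its C8-C6 double bond, with one hydrogen on C8 and two on C6. The alcohol brings a C9 that bears no hydrogen, and H3 is the one hydrogen on O3. Where does H3 end up? The H3-O3 bond breaks and the C6-H3 bond forms, so the hydroxyl hydrogen lands on the methylene end of propene. And C5? The C5-C9 bond breaks and the C8-C5 bond forms, so this methyl group lands on the propene carbon that bears the methyl group already. C8-C6 drops to a single bond, and C9-O3 rises to a double bond. At the saddle point the reacting atoms C6, H3, O3, C9, C5 and C8 form a ring of six atoms. What is new in the products? In the ketone `C#C[C:9](C)=[O:3]`, C9 now bears a carbonyl oxygen. In the alkane `C[CH:8]([CH3:6])[CH3:5]`, C8 now bears three methyl groups, and C6 is one of them, with the former H3 as its third hydrogen.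

Measured from the separated molecules, the two barriers share one level, B3LYP-D3(BJ)/def2-SVP, which also gave geometries and harmonic frequencies; each gas counts as ideal, 1 atm, 298.15 K; in this class two molecules meet at the saddle point. From electronic to Gibbs free energy a barrier adds three changes: zero-point energy, thermal enthalpy, and entropy times minus the temperature. This step's barrier goes from 74.6 kcal/mol in electronic energy to 83.5 kcal/mol in free energy: by +8.9 kcal/mol. Taken alone the entropy term amounts to +12.0 kcal/mol; joining two freely moving molecules into one unit at the saddle point trades translation and rotation for vibration. In the 67 steps counted for this class the median correction is +9.3 kcal/mol, four in five from +7.6 kcal/mol to +10.8 kcal/mol; this step's correction lies inside that range. An estimate for a further step of the class: its electronic barrier and 9.3 kcal/mol on top, give or take 1.7 kcal/mol; at least four counted steps in five bear that out. The rule's answer for this step is 83.9 kcal/mol, the calculated barrier 83.5 kcal/mol; they part by 0.4 kcal/mol: inside the margin. B3LYP-D3(BJ)/def2-SVP puts this step's electronic barrier too low: on the same geometries ωB97M-V/def2-TZVP gives 86.5 kcal/mol.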